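`Cl[C:3]([CH:7]=[CH2:9])=[CH2:5].O=C1C=CC(=O)[CH:8]=[C:4]1F`

Start with the bonds, class. C9-C8 forms and C5-C4 forms; these are the two new bonds. Inside the diene, C9-C7 drops to a single bond, C3-C5 drops to a single bond, and C7-C3 rises to a double bond. In the other molecule, C8-C4 drops to a single bond.

Who are the two molecules? The diene is `Cl[C:3]([CH:7]=[CH2:9])=[CH2:5]`, with chlorine on C3. Its partner is `O=C1C=CC(=O)[CH:8]=[C:4]1F`, a ring with two carbonyl groups, fluorine on C4 and hydrogen on C8. The product is `O=C1C=CC(=O)[C@H:8]2[CH2:9][CH:7]=[C:3](Cl)[CH2:5][C@@:4]12F`, where C4 still carries the fluorine and C3 still carries the chlorine. At the saddle point the reacting atoms form a ring of six atoms, and its shape is exo.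

Where do the geometries come from? The saddle point and the minima on both sides were optimised at B3LYP-D3(BJ)/def2-SVP in the gas phase. Every other level you will hear today is a single point on those structures.

Now you can ask the questions. How high is the barrier at the geometry's own level? What does each of the other levels give for it? How exothermic is the step at each of them? By how much does each level differ from the geometry's own?

You need a convention for the energies: barriers are counted from the separated molecules; unless something else is named they are given in electronic energy, in the gas phase, at B3LYP-D3(BJ)/def2-SVP.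

At the geometry's own level the calculation finds a barrier of 12.3 kcal/mol in electronic energy above the separated molecules at B3LYP-D3(BJ)/def2-SVP in the gas phase. And with the dispersion term left out? Then you get a barrier of 23.3 kcal/mol in electronic energy above the separated molecules at B3LYP/def2-SVP//B3LYP-D3(BJ)/def2-SVP in the gas phase. Keeping the term and changing the basis set, the result is a barrier of 15.6 kcal/mol in electronic energy above the separated molecules at B3LYP-D3(BJ)/def2-TZVP//B3LYP-D3(BJ)/def2-SVP in the gas phase. Turning to the other functional, you find a barrier of 16.7 kcal/mol in electronic energy above the separated molecules at ωB97X-D/def2-SVP//B3LYP-D3(BJ)/def2-SVP in the gas phase. The remaining level yields a barrier of 17.7 kcal/mol in electronic energy above the separated molecules at ωB97X-D/6-311+G(d,p)//B3LYP-D3(BJ)/def2-SVP in the gas phase.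

What about the reaction energies? Take them in the same order. The geometry's own level has a -44.4 kcal/mol reaction energy in electronic energy between the separate, relaxed molecules of the two sides at B3LYP-D3(BJ)/def2-SVP in the gas phase. Next comes a -35.1 kcal/mol reaction energy in electronic energy between the separate, relaxed molecules of the two sides at B3LYP/def2-SVP//B3LYP-D3(BJ)/def2-SVP in the gas phase. After that stands a -36.4 kcal/mol reaction energy in electronic energy between the separate, relaxed molecules of the two sides at B3LYP-D3(BJ)/def2-TZVP//B3LYP-D3(BJ)/def2-SVP in the gas phase. Then you meet a -52.9 kcal/mol reaction energy in electronic energy between the separate, relaxed molecules of the two sides at ωB97X-D/def2-SVP//B3LYP-D3(BJ)/def2-SVP in the gas phase. The list closes with a -48.0 kcal/mol reaction energy in electronic energy between the separate, relaxed molecules of the two sides at ωB97X-D/6-311+G(d,p)//B3LYP-D3(BJ)/def2-SVP in the gas phase.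

Now the shifts against the geometry's own level. As for dispersion, at B3LYP-D3(BJ)/def2-SVP, in electronic energy, the D3(BJ) dispersion term lowers the barrier, counted from the separated molecules, by 10.9 kcal/mol. In electronic energy in the gas phase, the change from B3LYP-D3(BJ)/def2-SVP to B3LYP-D3(BJ)/def2-TZVP//B3LYP-D3(BJ)/def2-SVP raises the barrier, counted from the separated molecules, by 3.2 kcal/mol. In electronic energy in the gas phase, the change from B3LYP-D3(BJ)/def2-SVP to ωB97X-D/def2-SVP//B3LYP-D3(BJ)/def2-SVP raises the barrier, counted from the separated molecules, by 4.4 kcal/mol. In electronic energy in the gas phase, the change from B3LYP-D3(BJ)/def2-SVP to ωB97X-D/6-311+G(d,p)//B3LYP-D3(BJ)/def2-SVP raises the barrier, counted from the separated molecules, by 5.4 kcal/mol.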